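`[H]/N=[C:5](/C)[N+:6](=C)/[C:9]([O-])=[CH:8]/C`

The atoms among which the bonds change, C5, N6, C9 and C8, form a ring of four atoms at the saddle point. In the reactant `[H]/N=[C:5](/C)[N+:6](=C)/[C:9]([O-])=[CH:8]/C`, the positively charged N6 carries three groups: a methylene group through a double bond, the imine carbon C5, and C9, which bears the negatively charged oxygen and is drawn with a double bond to C8. In the product `[H]/N=[C:5](/C)[CH:8](C)[C:9](=O)[N:6]=C`, C5 stands on C8. So C8-C5 forms and C5-N6 breaks, and the imidoyl group passes from nitrogen to carbon across the C9 bridge. C8-C9 drops to a single bond, the oxygen on C9 becomes a carbonyl oxygen, and both formal charges are gone. The whole step is `[H]/N=[C:5](/C)[N+:6](=C)/[C:9]([O-])=[CH:8]/C>>[H]/N=[C:5](/C)[CH:8](C)[C:9](=O)[N:6]=C`.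

The saddle point and the minima on either side of it were optimised at B3LYP-D3(BJ)/def2-SVP in the gas phase; the other three levels are single points on those structures. How high is the barrier of this shift, and by how much does the number move when the level is changed? As to convention, what follows is electronic energy at B3LYP-D3(BJ)/def2-SVP in the gas phase wherever nothing else is named, with each barrier counted from the minimum at the reactant end of the path.

The shifts come before the absolute values. Starting with the level that keeps the same basis set, in electronic energy in the gas phase, the change from B3LYP-D3(BJ)/def2-SVP to B3LYP/def2-SVP//B3LYP-D3(BJ)/def2-SVP raises the barrier, counted from the minimum at the reactant end of the path, by 1.1 kcal/mol. For the next level the calculation gives that in electronic energy in the gas phase, the change from B3LYP-D3(BJ)/def2-SVP to M06-2X/def2-TZVP//B3LYP-D3(BJ)/def2-SVP raises the barrier, counted from the minimum at the reactant end of the path, by 3.4 kcal/mol. For the last of the three, in electronic energy in the gas phase, the change from B3LYP-D3(BJ)/def2-SVP to ωB97M-V/def2-TZVP//B3LYP-D3(BJ)/def2-SVP raises the barrier, counted from the minimum at the reactant end of the path, by 2.2 kcal/mol.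

What these shifts show concerns these levels and this one saddle point only. In the same order of levels, the calculation gives that keeping the structures of the saddle point and of the minima on both sides as B3LYP-D3(BJ)/def2-SVP gave them, the barrier in electronic energy above the minimum at the reactant end of the path in the gas phase is 29.8 kcal/mol at B3LYP-D3(BJ)/def2-SVP, 30.9 kcal/mol at B3LYP/def2-SVP, 33.2 kcal/mol at M06-2X/def2-TZVP and 32.1 kcal/mol at ωB97M-V/def2-TZVP.

The reaction energies are a separate matter. At the geometry's own level the calculation gives a -29.5 kcal/mol reaction energy in electronic energy between the minima at the two ends of the path at B3LYP-D3(BJ)/def2-SVP in the gas phase. Next comes a -28.7 kcal/mol reaction energy in electronic energy between the minima at the two ends of the path at B3LYP/def2-SVP//B3LYP-D3(BJ)/def2-SVP in the gas phase. The third level gives a -32.0 kcal/mol reaction energy in electronic energy between the minima at the two ends of the path at M06-2X/def2-TZVP//B3LYP-D3(BJ)/def2-SVP in the gas phase. The fourth gives a -35.3 kcal/mol reaction energy in electronic energy between the minima at the two ends of the path at ωB97M-V/def2-TZVP//B3LYP-D3(BJ)/def2-SVP in the gas phase.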